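Let us start with what we can read straight off the drawing of `O=[N+]([O-])[CH2:9]/[CH:2]=[CH:7]\[CH:3]=[CH2:8]`. C9 carries the nitro group and the hydrogen H9, and it is a saturated carbon. Next to it runs a chain of four carbons, C2, C7, C3 and C8, drawn with double bonds at C2-C7 and C3-C8, and C8 is the terminal methylene end. The C2-C7 double bond is drawn cis, which places the two ends of the chain on the same side of it.

Now the product, `O=[N+]([O-])/[CH:9]=[CH:2]/[CH:7]=[CH:3]\[CH3:8]`. The former H9 is on C8, which has become a methyl group, and C9 is now an alkene carbon that still bears the nitro group. So we can list the changes. H9-C9 breaks. H9-C8 forms. C9-C2 rises to a double bond and so does C7-C3, while C2-C7 drops to a single bond and so does C3-C8. One hydrogen moves from one end of a five-carbon chain to the other, and the two double bonds shift over by one position.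

What do we want to know? Where on the path does the transition state lie? How do the two bonds to H9 stand relative to each other there? How high is the climb? Does the path have one stage or several?

Two conventions go on the board: by bond order is meant the Wiberg bond order in the IAO basis, and the level is B3LYP-D3(BJ)/def2-SVP in the gas phase and the energies are given in electronic energy, unless something else is named; a barrier is counted from the minimum at the reactant end of the path.

We walk the path from the reactant end, and we keep our eyes on H9 and its two carbon partners. In the calculation, 4% into the stretch of the path in which the bonds change, the electronic energy at B3LYP-D3(BJ)/def2-SVP in the gas phase stands at 10.5 kcal/mol above the minimum at the reactant end of the path; H9-C8 is 2.03 Å long (bond order 0.05), H9-C9 is 1.11 Å long (0.87).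

The next thing to look at is the top of the path. There, the transition state lies at 52% of the stretch of the path in which the bonds change. For the hydrogen itself, H9-C9 and H9-C8 are about equally far along at the transition state. We can also ask for the place at which each bond has changed by the same measure: H9-C9 is half changed at 52% of the stretch of the path in which the bonds change, and H9-C8 is half changed at 53% of that stretch. As for the character of the saddle point, judged by how far the bond changes have come, the transition state is central. On the number of stages, the path has a single stage.

Then we go over to the product side and look at the same two distances again, now with H9 near C8. Computed there, 98% into the stretch of the path in which the bonds change, the electronic energy at B3LYP-D3(BJ)/def2-SVP in the gas phase stands at 10.4 kcal/mol above the minimum at the reactant end of the path; H9-C8 is 1.11 Å long (bond order 0.89), H9-C9 is 2.00 Å long (0.05).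

That leaves the height of the climb. The path's own level gives a 28.8 kcal/mol barrier in electronic energy above the minimum at the reactant end of the path at B3LYP-D3(BJ)/def2-SVP in the gas phase. A single-point energy on the same geometries yields a 33.2 kcal/mol barrier in electronic energy above the minimum at the reactant end of the path at ωB97M-V/def2-TZVP//B3LYP-D3(BJ)/def2-SVP in the gas phase.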